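`c1ccc([C:9]#[N+:8][N-:1][C:5](c2cccnc2)=[O:4])cc1`

Let us start with what sits at the two ends of this molecule: a phenyl ring on C9 and a pyridine ring on C5. Here is the reaction as drawn: `c1ccc([C:9]#[N+:8][N-:1][C:5](c2cccnc2)=[O:4])cc1>>c1ccc(-[c:9]2[o:4][c:5](-c3cccnc3)[n:1][n:8]2)cc1`. The step drawn here, read from left to right, is a ring closure of an N-acyl nitrile imine to a 1,3,4-oxadiazole.

What exactly is the reactant? Read it along its chain of five atoms: C9, N8, N1, C5, O4. C9 carries the phenyl ring and is drawn with a triple bond to N8. N8 bears a formal positive charge and its neighbour N1 a formal negative charge, so the molecule as a whole is neutral. N1 is joined by a single bond to C5. C5 holds O4 as a carbonyl group and also carries the pyridine ring, attached at the carbon one atom removed from the ring nitrogen. N1 and N8 carry no further group, and there is no hydrogen on any of the five atoms.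

Which bonds change? The two ends of the chain, C9 and O4, are the atoms that meet: C9-O4 is the new bond, and it is the only one formed. Three other bonds change their order as drawn. C5-O4 drops to a single bond. N1-C5 rises to a double bond. C9-N8, triple in the reactant, is double in the drawn ring.

And the product? It holds a new ring of five atoms, with O4 between C9 and C5 and the two nitrogens side by side, and it carries no formal charges. C9 now bears the phenyl ring and O4, and C5 bears the pyridine ring and O4.

Gas phase, electronic energies, barriers from the reactant at its lowest located minimum; the geometries come from B3LYP-D3(BJ)/def2-SVP. At M06-2X/def2-TZVP this step's barrier is 8.5 kcal/mol, at ωB97M-V/def2-TZVP 5.3 kcal/mol: a move by -3.2 kcal/mol. Eight of ten of the 44 steps of its class computed alike show a move between -3.6 kcal/mol and -3.2 kcal/mol, with a median of -3.3 kcal/mol: this step lies at the upper edge of that span. In eight of ten or more of these steps the class's median, added to the barrier at M06-2X/def2-TZVP, gave the barrier at ωB97M-V/def2-TZVP to within 0.3 kcal/mol: on a next step of the class computed alike allow for that much. Held against this step: the sum, 5.2 kcal/mol, lies 0.1 kcal/mol from the barrier at ωB97M-V/def2-TZVP, 5.3 kcal/mol: inside the allowance.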